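`C[C:7](=O)/[N:9]=[N:8]\[CH2:4][OH:5]`

Look at what we have on the board. C7 is the carbonyl carbon of an acetyl group, and it sits on N9. N9 carries a double bond to N8, and N8 carries the methylene carbon C4, which bears the hydroxyl oxygen O5. Written out, the reaction is `C[C:7](=O)/[N:9]=[N:8]\[CH2:4][OH:5]>>[N-:9]=[N+:8]=[CH2:4].C[C:7](=O)[OH:5]`.

Now we read off the bonds. O5 starts on C4 and ends on C7: C7-O5 forms and C4-O5 breaks. C7-N9 breaks as well, and C4-N8 rises to a double bond. That leaves us with diazomethane and acetic acid. At the saddle point, C7, N9, N8, C4 and O5 form a ring of five atoms. We locate that saddle point and the minima on both sides at B3LYP-D3(BJ)/def2-SVP, and every other level here is a single point on those geometries.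

Two questions stand open. How high is the barrier for this step? And how far does that number differ from one level to the next?

What follows is electronic energy at B3LYP-D3(BJ)/def2-SVP in the gas phase wherever nothing else is named, with each barrier counted from the minimum at the reactant end of the path. The calculation gives a barrier of 49.7 kcal/mol in electronic energy above the minimum at the reactant end of the path at B3LYP-D3(BJ)/def2-SVP in the gas phase. Single points on the first of the other two levels bring a barrier of 53.7 kcal/mol in electronic energy above the minimum at the reactant end of the path at M06-2X/def2-TZVP//B3LYP-D3(BJ)/def2-SVP in the gas phase. The second of them brings a barrier of 51.8 kcal/mol in electronic energy above the minimum at the reactant end of the path at ωB97M-V/def2-TZVP//B3LYP-D3(BJ)/def2-SVP in the gas phase.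

Now the other end of the path, where diazomethane and acetic acid stand. Here we find a -12.9 kcal/mol reaction energy in electronic energy between the minima at the two ends of the path at B3LYP-D3(BJ)/def2-SVP in the gas phase. The first set of single points brings a -11.8 kcal/mol reaction energy in electronic energy between the minima at the two ends of the path at M06-2X/def2-TZVP//B3LYP-D3(BJ)/def2-SVP in the gas phase. The second set brings a -10.2 kcal/mol reaction energy in electronic energy between the minima at the two ends of the path at ωB97M-V/def2-TZVP//B3LYP-D3(BJ)/def2-SVP in the gas phase.

Back to the barrier, and to the size of the step between levels, taken in the same order. In electronic energy in the gas phase, the change from B3LYP-D3(BJ)/def2-SVP to M06-2X/def2-TZVP//B3LYP-D3(BJ)/def2-SVP raises the barrier, counted from the minimum at the reactant end of the path, by 4.0 kcal/mol. For the remaining pair, in electronic energy in the gas phase, the change from B3LYP-D3(BJ)/def2-SVP to ωB97M-V/def2-TZVP//B3LYP-D3(BJ)/def2-SVP raises the barrier, counted from the minimum at the reactant end of the path, by 2.1 kcal/mol.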